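Start with what the drawing shows. In `C[NH:5][C:6](=[O:2])/[C:8](N)=[C:3](/N)O` the nitrogen N5 carries a methyl group and one hydrogen, and it is bonded to the carbonyl carbon C6, whose oxygen is O2. C6 is joined to C8, which bears an amino group and is double-bonded to C3. C3 itself holds an amino group and a hydroxyl group. In `C[NH:5][C@:3](N)(O)[C:8](N)=[C:6]=[O:2]` the methylamino nitrogen stands on C3 in place of C6.

What has to change to get there? N5-C3 forms and N5-C6 breaks. C3-C8 drops to a single bond, and C6-C8 rises to a double bond, so that C6 ends with two double bonds, one to C8 and one to O2. C3 becomes a carbon with four single bonds: to N5, to the amino group, to the hydroxyl group and to C8.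

What do the reacting atoms look like at the saddle point? Four of the five labelled atoms, N5, C6, C8 and C3, form a ring there, and O2 lies outside it on C6.

How high is the climb, and what does the step cost between its two ends? A number means nothing until its terms are fixed, and they are these: unless something else is named, an energy here is an electronic energy at B3LYP-D3(BJ)/def2-SVP in the gas phase, and a barrier is counted from the minimum at the reactant end of the path. The geometries were optimised at B3LYP-D3(BJ)/def2-SVP, and from its own geometries the calculation finds a 34.1 kcal/mol reaction energy in electronic energy between the minima at the two ends of the path at B3LYP-D3(BJ)/def2-SVP in the gas phase.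

How does the barrier of this one step read when other levels are applied as single points? The sceptic wants them side by side: with the saddle point and the minima on both sides kept as optimised at B3LYP-D3(BJ)/def2-SVP, the barrier in electronic energy above the minimum at the reactant end of the path in the gas phase comes to 43.9 kcal/mol at B3LYP-D3(BJ)/def2-SVP, 44.2 kcal/mol at B3LYP/def2-SVP and 44.5 kcal/mol at M06-2X/def2-TZVP.

What does the level without the D3(BJ) term say? For the barrier, set against B3LYP-D3(BJ)/def2-SVP, B3LYP/def2-SVP//B3LYP-D3(BJ)/def2-SVP moves the barrier, counted from the minimum at the reactant end of the path, by 0.3 kcal/mol, which counts as about the same, both in electronic energy in the gas phase. Its energy between the two ends comes out as a 34.3 kcal/mol reaction energy in electronic energy between the minima at the two ends of the path at B3LYP/def2-SVP//B3LYP-D3(BJ)/def2-SVP in the gas phase.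

And the remaining level? Between the ends the single points yield a 31.0 kcal/mol reaction energy in electronic energy between the minima at the two ends of the path at M06-2X/def2-TZVP//B3LYP-D3(BJ)/def2-SVP in the gas phase. As for the barrier, set against B3LYP-D3(BJ)/def2-SVP, M06-2X/def2-TZVP//B3LYP-D3(BJ)/def2-SVP moves the barrier, counted from the minimum at the reactant end of the path, by 0.6 kcal/mol, which counts as about the same, both in electronic energy in the gas phase.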